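I start with what the forecaster could see. It could see the structures and the bonds that change. It could see no number from the calculation. So I begin at the same place, with the reaction as drawn: `[O:9]=[CH2:5].CN(C)[C:8](O)([OH:4])[CH2:2]C>>CN(C)[C:8](O)=[O:4].C[CH2:2][CH2:5][OH:9]`.

I name the players. In this step, partner A is `C[CH2:2][C:8](O)([OH:4])N(C)C`, which bears H4, C2, O4 and C8, and partner B is `[CH2:5]=[O:9]`, which bears C5 and O9. I read the structures before anything else. C8 carries two hydroxyl groups, a dimethylamino group and the ethyl group, attached through C2. H4 sits on O4. C5 and O9 make up the carbonyl of partner B. I list the changes. C5-C2 forms. O9-H4 forms. C2-C8 breaks. H4-O4 breaks. C8-O4 rises to a double bond. C5-O9 drops to a single bond. I follow those bonds round, and the reacting atoms form a ring of six atoms: C2, C8, O4, H4, O9 and C5.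

Now I retell the forecast. The forecaster pictured a concerted group transfer, with C2 moving from C8 to C5 while H4 would pass from O4 to O9. The forecaster reasoned that alkyl groups were poor migrating groups in such cyclic transfers. The forecaster argued that C2 would have to carry carbanion-like character on its way between C8 and C5. It thought a saturated carbon would be poor at this because its bonding was directional. The forecaster expected help from the hydroxyl groups and the nitrogen on C8. The proton shuttle to O9 should lower the cost by avoiding a free alkoxide. The forecaster concluded that a penalty for breaking the carbon-carbon single bond and moving the fragment would remain. It reasoned that this penalty would decide the barrier. The carbon-carbon cleavage should be the hard part. The transition state should therefore be late along that coordinate, with C2-C8 stretched. The proton transfer should be easier, and H4-O4 should stretch as well. Overall the transition state should lie late. The forecaster guessed a figure for the barrier and one for each of these two bonds.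

Now I turn to the calculation. It locates a saddle point with a single imaginary frequency of 609i cm-1. The path has a single stage. I look at the motion across that saddle. C2-C8 makes up 36% of the stretching of the four forming and breaking bonds in the imaginary mode, and O9-H4 makes up 32% of the stretching of the four forming and breaking bonds in the imaginary mode.

I need energies now. Barriers are counted from the separated molecules; unless something else is named they are given in electronic energy, in the gas phase, at ωB97M-V/def2-TZVP//B3LYP-D3(BJ)/def2-SVP. I fix the two ends of the step before anything else. The step comes with a -31.1 kcal/mol reaction energy in electronic energy between the separate, relaxed molecules of the two sides at ωB97M-V/def2-TZVP//B3LYP-D3(BJ)/def2-SVP in the gas phase. Then the height. The geometry's own functional puts the climb at a barrier in electronic energy above the separated molecules at B3LYP-D3(BJ)/def2-SVP in the gas phase that comes to 42.1 kcal/mol. Next comes a barrier in electronic energy above the separated molecules at ωB97M-V/def2-TZVP//B3LYP-D3(BJ)/def2-SVP in the gas phase that comes to 55.2 kcal/mol. The blind forecast of 47.0 kcal/mol for the barrier in electronic energy above the separated molecules at ωB97M-V/def2-TZVP//B3LYP-D3(BJ)/def2-SVP in the gas phase was 8.2 kcal/mol too low.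

How is the climb shared between the partners? The electronic distortion energy of partner A at B3LYP-D3(BJ)/def2-SVP in the gas phase, 65.7 kcal/mol, is larger than that of partner B, 5.3 kcal/mol. Against that stands an electronic interaction energy of -29.0 kcal/mol between the two distorted partners at the transition state at B3LYP-D3(BJ)/def2-SVP in the gas phase.

I go to the geometry and take the carbon-carbon bond that breaks. The optimised structures have C2-C8 at 1.54 Å at the reactant end of the path and C2-C8 at 2.25 Å at the transition state. The forecast of 2.25 Å for C2-C8 was exactly right, which counts as a hit. The bond that loses the proton comes next, and here I read H4-O4 at 0.98 Å at the reactant end of the path and H4-O4 at 1.04 Å at the transition state. The forecast of 1.15 Å for H4-O4 was 0.11 Å too long. I check the new bonds against their final values. The computed path has C5-C2 at 2.29 Å and C5-C2 at 1.53 Å at the product end of the path. For the proton's new bond I find O9-H4 at 1.43 Å at the transition state and O9-H4 at 0.98 Å at the product end of the path.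

Lengths alone leave one question open. How far has each bond come? Charges are IAO charges and bond orders are Wiberg bond orders in the IAO basis, at B3LYP-D3(BJ)/def2-SVP. I take the charge flow. Partner A has given up 0.15 e of charge at the transition state, and partner B has taken up 0.15 e of charge at the transition state. I take the two bonds that break. The bond order of C2-C8 at the transition state, 0.39, is smaller than that of H4-O4, 0.62. I take the two that form. The bond order of C5-C2 at the transition state, 0.33, is larger than that of O9-H4, 0.23. I put each bond on its own scale. C2-C8 stands at 59% of its change in bond order at the transition state. C5-C2 stands at 33% of its change in bond order. H4-O4 stands at 22% of its change in bond order. O9-H4 stands at 21% of its change in bond order. I commit to the mean. The four forming and breaking bonds have made 34% of their change in bond order on average. The blind forecast that the transition state would be late does not hold: the transition state is early.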